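In the reactant `C=N[C:2](=O)[CH:5](C)[N:9]=[O:1]` the carbon C5 carries four different partners: a hydrogen, a methyl group, the nitroso nitrogen N9 and the carbonyl carbon C2. N9 is doubly bonded to O1 and has no other neighbour than C5. C2 bears its own carbonyl oxygen and, on the other side, a nitrogen that is doubly bonded to a terminal methylene group. In the product `C=N[C:2](=O)/[N+:9]([O-:1])=[CH:5]\C` the acyl carbon C2 is attached to N9, which now has a formal positive charge, while O1 has a formal negative charge and C5 keeps only its hydrogen and its methyl group. Reading one drawing against the other, C5-C2 breaks and C2-N9 forms, so the whole acyl group moves from the carbon to the neighbouring nitrogen. In the same step N9-O1 drops to a single bond and C5-N9 rises to a double bond. At the saddle point the atoms C2, C5 and N9 form a ring of three, and O1 stands outside this ring, attached to N9. The chain from the methylene group to C2 is drawn unchanged on both sides.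

The saddle point and the minima on both sides of it were optimised once, and the other levels are single points on these structures. How high is the barrier of this acyl shift, and what does each level make of it? What does each level give for the reaction energy? One convention comes before any energy: the level is B3LYP-D3(BJ)/def2-SVP in the gas phase and the energies are given in electronic energy, unless something else is named; a barrier is counted from the minimum at the reactant end of the path.

For the acyl shift, the barrier in electronic energy above the minimum at the reactant end of the path in the gas phase, always with the saddle point and the minima on both sides as optimised at B3LYP-D3(BJ)/def2-SVP, comes to 38.0 kcal/mol at B3LYP-D3(BJ)/def2-SVP, 41.8 kcal/mol at M06-2X/def2-TZVP and 43.2 kcal/mol at ωB97M-V/def2-TZVP.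

The reaction energies are taken in the same order of levels. The geometry's own level yields a reaction energy in electronic energy between the minima at the two ends of the path at B3LYP-D3(BJ)/def2-SVP in the gas phase that comes to -6.5 kcal/mol. Next comes a reaction energy in electronic energy between the minima at the two ends of the path at M06-2X/def2-TZVP//B3LYP-D3(BJ)/def2-SVP in the gas phase that comes to -2.5 kcal/mol. The third value is a reaction energy in electronic energy between the minima at the two ends of the path at ωB97M-V/def2-TZVP//B3LYP-D3(BJ)/def2-SVP in the gas phase that comes to -0.4 kcal/mol.

The shifts of the barrier against the geometry's own level remain. As for the second level, going from B3LYP-D3(BJ)/def2-SVP to M06-2X/def2-TZVP//B3LYP-D3(BJ)/def2-SVP, in electronic energy in the gas phase, raises the barrier, counted from the minimum at the reactant end of the path, by 3.8 kcal/mol. As for the third, going from B3LYP-D3(BJ)/def2-SVP to ωB97M-V/def2-TZVP//B3LYP-D3(BJ)/def2-SVP, in electronic energy in the gas phase, raises the barrier, counted from the minimum at the reactant end of the path, by 5.2 kcal/mol.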